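`C[CH:4](C)O.[H]/N=[CH:1]\[NH2:7]`

Take the bonds C4-C1, H4-N7, C4-H4 and N7-C1: these have to be made or broken in `C[CH:4](C)O.[H]/N=[CH:1]\[NH2:7]>>[H]/N=[CH:1]\[C:4](C)(C)O.[NH3:7]`. In this step a carbon-carbon bond forms, a hydrogen-nitrogen bond forms, a carbon-hydrogen bond breaks and a carbon-nitrogen bond breaks; the steps of its class, steps that start from two molecules, taken from a public data set and computed anew, all share this pattern of bonds between the same elements. Membership goes by the changing bonds and by which of them share an atom, not by what else the molecules bear; the largest member has 10 non-hydrogen atoms. What are the two molecules? The first is isopropanol, `C[CH:4](C)O`. Its C4 is the central carbon and bears two methyl groups, a hydroxyl group and the hydrogen H4. The second is formamidine, `[H]/N=[CH:1]\[NH2:7]`. Its C1 bears one hydrogen, a doubly bonded nitrogen that carries a hydrogen of its own, and the amino nitrogen N7 with two hydrogens. What has to happen at C4? C4-H4 breaks, and C4-C1 forms in the same step. And at N7? N7-C1 breaks, and H4-N7 forms. Where do the reacting atoms stand at the saddle point? C4, H4, N7 and C1 form a ring of four atoms there. What comes out? N7, now bearing three hydrogens, departs as ammonia, `[NH3:7]`. The other product, `[H]/N=[CH:1]\[C:4](C)(C)O`, has a new carbon-carbon bond: C1 now bears C4 in place of the amino nitrogen, and C4 bears C1 in place of H4. Both barriers are electronic energies in the gas phase, counted from the separated molecules, on geometries from B3LYP-D3(BJ)/def2-SVP. -5.7 kcal/mol: by so much this step's barrier moves from B3LYP/def2-SVP, 82.4 kcal/mol, to B3LYP-D3(BJ)/def2-SVP, 76.7 kcal/mol. That move has a median of -6.1 kcal/mol in its class (130 steps computed alike) and runs from -7.7 kcal/mol to -4.8 kcal/mol in eight of ten: this step lies inside that span. What carries over to a next step computed alike is the barrier at B3LYP/def2-SVP plus the class's median, with an allowance of 1.6 kcal/mol, as an estimate of the barrier at B3LYP-D3(BJ)/def2-SVP: it held in eight of ten or more of these steps. Taken as it is, this step's barrier at B3LYP/def2-SVP misses the one at B3LYP-D3(BJ)/def2-SVP by 5.7 kcal/mol; with the median added it reads 76.3 kcal/mol and misses by 0.4 kcal/mol: within the allowance. This step belongs to the 130 steps counted.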